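`CC(C)/[CH:3]=[S+:6]/[O-:9].FC(F)(F)[C:4]#[CH:2]>>CC(C)[C@H:3]1[S:6][O:9][CH:2]=[C:4]1C(F)(F)F`

`COc1ccc(/[CH:3]=[S+:6]/[O-:9])cc1.FC(F)(F)[C:4]#[CH:2]>>COc1ccc([C@H:3]2[S:6][O:9][CH:2]=[C:4]2C(F)(F)F)cc1`

Taken from left to right as drawn, the one reaction is a 1,3-dipolar cycloaddition of a sulfine (a thiocarbonyl oxide) to an alkyne and so is the other.

The single change between the two structures is the group on C3: an isopropyl group in the isopropyl member, a 4-methoxyphenyl group in the 4-methoxyphenyl member. On the left-hand side of each member stand two separate molecules. One is the sulfine, in which C3 carries that group and one hydrogen and is doubly bonded to S6, while S6 bears a formal positive charge and O9, bonded to S6, a formal negative charge. The other is the alkyne, with a triple bond C4-C2, a trifluoromethyl group on C4 and a hydrogen on C2. On the right-hand side of each member stands one neutral molecule, a ring of five atoms running C3, S6, O9, C2, C4 and back to C3. This ring holds two bonds that the left-hand side lacks: C3-C4 forms, and O9-C2 forms. C3-S6 drops to a single bond, and C4-C2 is a double bond on the right-hand side. The two formal charges are gone. The varied group sits directly on C3, an atom whose bonds change, on both sides of the reaction: on the sulfine carbon at the left, on the ring carbon between S6 and C4 at the right. The isopropyl group is attached through its central carbon. The 4-methoxyphenyl group is attached through a benzene-ring carbon, with the methoxy group on the ring carbon opposite, further off from C3.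

Reaction energies are ranked with their signs, the more negative being the lower, and not ranked at 1.0 kcal/mol or less apart; for both members the reaction energy is taken between the separate, relaxed molecules of the two sides, right-hand side less left-hand side; reactants and products keep their gas-phase structures, and the solvent model is applied to these in a single-point calculation; the four reaction energies are electronic energies, computed at B3LYP-D3(BJ)/def2-SVP. In the gas phase the reaction energy of the isopropyl member is -75.5 kcal/mol and that of the 4-methoxyphenyl member -69.3 kcal/mol; the difference comes to 6.2 kcal/mol, and the lower value belongs to the isopropyl member. The reaction energies in a conductor-like polarizable continuum model of toluene are -72.9 kcal/mol (the isopropyl member) and -67.0 kcal/mol (the 4-methoxyphenyl member): the isopropyl member is lower in reaction energy by 5.9 kcal/mol. The difference, the 4-methoxyphenyl member's reaction energy less the isopropyl member's, is what a formal exchange would cost or give: the 4-methoxyphenyl member's reaction forwards together with the isopropyl member's backwards. Between the gas phase and the conductor-like model of toluene the shifts in reaction energy are +2.6 kcal/mol for the isopropyl member, +2.3 kcal/mol for the 4-methoxyphenyl member; the difference was +6.2 kcal/mol and becomes +5.9 kcal/mol: a change of 0.3 kcal/mol. For 566 pairs from 461 reactions of the class, signs aside, the median is 2.5 kcal/mol for a reaction energy's shift and 0.3 kcal/mol for a difference's change, and 0.5 kcal/mol bounds the change in eight pairs out of ten; of 435 pairs with a lower member in the gas phase, that member is still the lower in the conductor-like model of toluene in 422, the other one in none, and the call is too close in 13; this pair is part of that count. In the case of one more pair from this class, take the difference in the conductor-like model of toluene to be its value in the gas phase: within 0.5 kcal/mol of that value eight times out of ten; of the 435 ranked pairs the ranking survives in 422; for a single reaction energy the median shift is 2.5 kcal/mol, two times the difference's 0.3 kcal/mol or more; the counts compare one setting with the other and give no verdict on the continuum model. Held against that rule, this pair's difference changes by 0.3 kcal/mol, within the rule's 0.5 kcal/mol; in the gas phase as in the conductor-like model of toluene, the lower reaction energy belongs to the isopropyl member.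

How often such an estimate holds was counted on some computed cases of the class; for further cases it may hold less often.

A basis as small as def2-SVP describes oxidised sulfur poorly. With the geometries unchanged, a better level, ωB97M-V/def2-TZVP, gives gas-phase reaction energies of -61.2 kcal/mol for the isopropyl member and -58.9 kcal/mol for the 4-methoxyphenyl member.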